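`C[C:9](C)([C:8]#N)[C:2](=O)[NH:3]O`

One bond has to be made in this step, N3-C8, and two have to be given up: C9-C8 breaks and N3-C2 breaks. The reactant `C[C:9](C)([C:8]#N)[C:2](=O)[NH:3]O` carries the cyano carbon C8 and the carbonyl carbon C2 on one quaternary carbon, C9, and C2 holds the nitrogen N3 with its hydroxyl group.

What is left when these bonds have changed? C8 has passed from C9 to N3, which gives `N#[C:8][NH:3]O`. C9 keeps its two methyl groups, and C9-C2 rises to a double bond, which gives `C[C:9](C)=[C:2]=O`.

Which atoms take part at the saddle point? They are C9, C8, N3 and C2, and at the saddle point these reacting atoms form a ring of four atoms. The saddle point and the minima on both sides of it were optimised at B3LYP-D3(BJ)/def2-SVP in the gas phase; every other level is a single point on those geometries.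

How high is the barrier of such an exchange, and how does the number differ from one level to another? A convention comes before any answer: energies are given in electronic energy at B3LYP-D3(BJ)/def2-SVP in the gas phase, unless something else is named, and a barrier is counted from the minimum at the reactant end of the path.

For the barriers themselves, with the saddle point and the minima on both sides kept as optimised at B3LYP-D3(BJ)/def2-SVP, the barrier in electronic energy above the minimum at the reactant end of the path in the gas phase comes to 83.1 kcal/mol at B3LYP-D3(BJ)/def2-SVP, 83.0 kcal/mol at B3LYP/def2-SVP and 86.4 kcal/mol at M06-2X/def2-TZVP.

What does the step cost between its two ends? The geometry's own level yields a reaction energy of 42.9 kcal/mol in electronic energy between the minima at the two ends of the path at B3LYP-D3(BJ)/def2-SVP in the gas phase. Next stands a reaction energy of 40.5 kcal/mol in electronic energy between the minima at the two ends of the path at B3LYP/def2-SVP//B3LYP-D3(BJ)/def2-SVP in the gas phase. The third level has a reaction energy of 42.7 kcal/mol in electronic energy between the minima at the two ends of the path at M06-2X/def2-TZVP//B3LYP-D3(BJ)/def2-SVP in the gas phase.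

How does each of the other two barriers stand against that of the geometry's own level? For the one, in electronic energy in the gas phase, the change from B3LYP-D3(BJ)/def2-SVP to B3LYP/def2-SVP//B3LYP-D3(BJ)/def2-SVP moves the barrier, counted from the minimum at the reactant end of the path, by 0.1 kcal/mol, which counts as about the same. For the other, in electronic energy in the gas phase, the change from B3LYP-D3(BJ)/def2-SVP to M06-2X/def2-TZVP//B3LYP-D3(BJ)/def2-SVP raises the barrier, counted from the minimum at the reactant end of the path, by 3.3 kcal/mol.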